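The 3-furyl member: `C=C/[CH:6]=[CH:7]\[CH:2]=[CH:8]/[CH2:4]c1ccoc1>>C=C[CH2:6]/[CH:7]=[CH:2]\[CH:8]=[CH:4]\c1ccoc1`

The 2-furyl member: `C=C/[CH:6]=[CH:7]\[CH:2]=[CH:8]/[CH2:4]c1ccco1>>C=C[CH2:6]/[CH:7]=[CH:2]\[CH:8]=[CH:4]\c1ccco1`

Each of the two reactions drawn here, read from left to right, is a [1,5]-sigmatropic hydrogen shift.

Same in both members: an open chain of seven carbons with three conjugated double bonds, ending in a methylene carbon, C4, that carries H4 and a furan ring. Going along the chain from C4, C8 is double-bonded to C2, C2 is single-bonded to C7, C7 is double-bonded to C6, and C6 bears a vinyl group. The 3-furyl member and the 2-furyl member share their bond changes. H4-C6 forms and H4-C4 breaks. C4-C8 rises to a double bond, C2-C7 rises to a double bond, C8-C2 drops to a single bond and C7-C6 drops to a single bond.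

The one change is the furan's point of attachment. The furan is a five-membered ring with one oxygen. It is bonded directly to C4, a reacting atom. In the 2-furyl member, C4 sits on the ring carbon next to the oxygen; in the 3-furyl member, it sits one ring carbon away from the oxygen. In each product, C6 is a methylene carbon carrying the former H4 and the vinyl group, C2-C7 and C4-C8 are double bonds, and C4 bears the furan.

The numbers compared are barriers at B3LYP-D3(BJ)/def2-SVP in the gas phase; the two barriers have the same kind of zero: the reactant at its lowest located minimum; at 1.0 kcal/mol or less a gap counts as too close to call; both kinds of energy are computed on one set of geometries, optimised at B3LYP-D3(BJ)/def2-SVP, with the harmonic frequencies from there; a free energy here means 298.15 K and an ideal gas at 1 atm for every molecule.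

In electronic energy the barrier is 36.4 kcal/mol for the 3-furyl member and 35.2 kcal/mol for the 2-furyl member: the 2-furyl member has the lower barrier, by 1.2 kcal/mol.

In free energy one finds a barrier of 35.0 kcal/mol for the 3-furyl member and of 34.1 kcal/mol for the 2-furyl member: the two lie 0.9 kcal/mol apart, too close to call.

The change from electronic energy to free energy moves the 3-furyl member's barrier by -1.4 kcal/mol and the 2-furyl member's by -1.1 kcal/mol; the 2-furyl member's barrier less the 3-furyl member's makes a gap of -1.2 kcal/mol before the change and of -0.9 kcal/mol after, a move of 0.3 kcal/mol.

Over 243 counted pairs, made of 139 reactions of this class, the median size of a barrier's move is 1.7 kcal/mol, that of a gap's move 0.3 kcal/mol; 0.7 kcal/mol or less is the move of eight gaps in ten; of the 113 pairs whose gap is called in electronic energy, the order in free energy is the same in 102, the reverse in none and too close to call in 11; this pair is one of those counted.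

For a further pair of this class, the gap in electronic energy stands for the gap in free energy, give or take 0.7 kcal/mol in eight cases of ten; against a gap's 0.3 kcal/mol, a barrier's own median move is 1.7 kcal/mol: twice as much or more; these numbers leave aside how near the harmonic treatment comes to the truth.

Worked on this pair: a move of 0.3 kcal/mol, within the allowance of 0.7 kcal/mol; the pair's order, called in electronic energy, comes too close to call in free energy.

How often such an estimate holds was counted on some computed cases of the class; for further cases it may hold less often.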